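Notes to self on a pair of aminofuran ring closures. Start with the drawn structures. The methyl member is `C[c:9]1[cH:6]o[c:8](N)[c:7]1C>>C[C:9]1=[C:7](C)[C:8]2(N)O[CH:6]21` and the hydrogen member is `C[c:7]1[c:8](N)o[cH:6][cH:9]1>>C[C:7]1=[CH:9][C@@H:6]2O[C@@:8]21N`. In both, C8 carries the amino group and is bonded to the ring oxygen, and C6 carries a hydrogen and is bonded to that same oxygen. C7 carries a methyl group in both. The new bond is C8-C6, which forms across the ring. The product as drawn has a three-membered ring of oxygen and two carbons sharing an edge with a four-membered carbon ring.

The one change is the group on C9: methyl or hydrogen. C9 gets no new bond. It is the direct neighbour of C6, one end of the bond being made, and of C7.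

What would one expect without numbers? The forecaster reasoned that a methyl group on C9 would push electron density toward C6 and would steady the character developing at the carbons next to the new bond. It thought that the two neighbouring methyl groups would move apart a little as the ring closes. It also expected an alkyl group to stabilise the emerging double bond of the four-membered ring somewhat beyond what it does for the furan. The forecaster judged each effect to be small, and it expected them all to point the same way. The methyl member should then have the lower barrier.

Convention for energies: unless something else is named, an energy here is an electronic energy at ωB97M-V/def2-TZVP on geometries from B3LYP-D3(BJ)/def2-SVP in the gas phase, and a barrier is counted from the minimum at the reactant end of the path. On the ranking, the blind forecast that the methyl member would have the lower barrier holds: the barrier in electronic energy above the minimum at the reactant end of the path at ωB97M-V/def2-TZVP//B3LYP-D3(BJ)/def2-SVP in the gas phase for the methyl member, 85.2 kcal/mol, is lower than that for the hydrogen member, 88.3 kcal/mol. As a difference between the members, the barrier in electronic energy above the minimum at the reactant end of the path at ωB97M-V/def2-TZVP//B3LYP-D3(BJ)/def2-SVP in the gas phase of the methyl member lies 3.1 kcal/mol below that of the hydrogen member. The blind forecast of 1.5 kcal/mol for the gap by which the methyl member would lie below the other, both barriers taken in electronic energy above the minimum at the reactant end of the path at ωB97M-V/def2-TZVP//B3LYP-D3(BJ)/def2-SVP in the gas phase, came out 1.6 kcal/mol too small, which counts as a hit.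

Now the transition states. A word on terms: by bond order is meant the Wiberg bond order in the IAO basis, at B3LYP-D3(BJ)/def2-SVP. For the bond being made, the two members are about the same in the C8-C6 distance and the share of its change in bond order that C8-C6 has made, all at the transition state.

Where the step ends is the remaining thing to note: the reaction energy in electronic energy between the minima at the two ends of the path at ωB97M-V/def2-TZVP//B3LYP-D3(BJ)/def2-SVP in the gas phase for the hydrogen member, 62.6 kcal/mol, is higher than that for the methyl member, 60.9 kcal/mol.

For a check at the geometry's own level, the calculation gives a barrier of 87.6 kcal/mol in electronic energy above the minimum at the reactant end of the path at B3LYP-D3(BJ)/def2-SVP in the gas phase for the methyl member. Beside it stands a barrier of 90.3 kcal/mol in electronic energy above the minimum at the reactant end of the path at B3LYP-D3(BJ)/def2-SVP in the gas phase for the hydrogen member.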